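Groups first, as drawn in `C[C:8]([CH:5]=[CH2:1])=[CH2:9].C[C:2](C(=O)C(F)(F)F)=[CH2:4]>>C[C:8]1=[CH:5][CH2:1][C@:2](C)(C(=O)C(F)(F)F)[CH2:4][CH2:9]1`. In the first molecule C8 carries a methyl group and is bonded to C5 and C9; C5 carries one hydrogen, and C1 and C9 are plain methylene ends. In the second molecule C2 carries a methyl group and the trifluoroacetyl group, and C4 is a plain methylene end.

Two new bonds close the ring: C1-C2 forms and C9-C4 forms. Reading the product, C5-C8 rises to a double bond, while C1-C5, C8-C9 and C2-C4 each drop to a single bond. The ring as drawn in the product has six carbons, and the methyl group and the trifluoroacetyl group both stand on C2.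

As drawn, from left to right, this step is a Diels-Alder reaction.

The saddle point and the minima on both sides were optimised at B3LYP-D3(BJ)/def2-SVP, and every other level in these notes is a single point on those geometries. At the saddle point the reacting atoms form a ring of six atoms. The shape there is exo, with trifluoroacetyl as the reference group, and s-cis: the oxygen of the carbonyl group on C2 lies on the same side of its bond to C2 as the double bond C2-C4.

Open questions: how high is the barrier at the geometry's own level, what is the reaction energy, and how far do both numbers differ from level to level?

What follows is electronic energy at B3LYP-D3(BJ)/def2-SVP in the gas phase, with each barrier counted from the separated molecules, wherever nothing else is named.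

The step has a barrier of 8.8 kcal/mol above the separated molecules, in electronic energy at B3LYP-D3(BJ)/def2-SVP in the gas phase. For the step as a whole, the calculation finds a -43.4 kcal/mol reaction energy between the separate, relaxed molecules of the two sides, in electronic energy at B3LYP-D3(BJ)/def2-SVP in the gas phase.

Now the single points. Two of the levels share a functional and differ in basis set, and I take them as a pair.

The pair opens with a barrier of 12.1 kcal/mol above the separated molecules, in electronic energy at M06-2X/6-31G(d)//B3LYP-D3(BJ)/def2-SVP in the gas phase. The step as a whole comes with a -48.8 kcal/mol reaction energy between the separate, relaxed molecules of the two sides, in electronic energy at M06-2X/6-31G(d)//B3LYP-D3(BJ)/def2-SVP in the gas phase. How far is that from the geometry's own level? Here, in electronic energy in the gas phase, the change from B3LYP-D3(BJ)/def2-SVP to M06-2X/6-31G(d)//B3LYP-D3(BJ)/def2-SVP raises the barrier, counted from the separated molecules, by 3.3 kcal/mol.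

And with the other basis set of the pair? The calculation has a barrier of 14.0 kcal/mol above the separated molecules, in electronic energy at M06-2X/6-311+G(d,p)//B3LYP-D3(BJ)/def2-SVP in the gas phase. For the whole step I note a -43.8 kcal/mol reaction energy between the separate, relaxed molecules of the two sides, in electronic energy at M06-2X/6-311+G(d,p)//B3LYP-D3(BJ)/def2-SVP in the gas phase. As for the shift, in electronic energy in the gas phase, the change from B3LYP-D3(BJ)/def2-SVP to M06-2X/6-311+G(d,p)//B3LYP-D3(BJ)/def2-SVP raises the barrier, counted from the separated molecules, by 5.2 kcal/mol.

Next comes a different functional with its own basis set. Its entry for the step is a barrier of 10.6 kcal/mol above the separated molecules, in electronic energy at PBE0-D3(BJ)/def2-TZVP//B3LYP-D3(BJ)/def2-SVP in the gas phase. Beside it stands a -45.9 kcal/mol reaction energy between the separate, relaxed molecules of the two sides, in electronic energy at PBE0-D3(BJ)/def2-TZVP//B3LYP-D3(BJ)/def2-SVP in the gas phase. The shift for this one: in electronic energy in the gas phase, the change from B3LYP-D3(BJ)/def2-SVP to PBE0-D3(BJ)/def2-TZVP//B3LYP-D3(BJ)/def2-SVP raises the barrier, counted from the separated molecules, by 1.8 kcal/mol.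

One level remains. What barrier comes out there? On those geometries the step has a barrier of 16.8 kcal/mol above the separated molecules, in electronic energy at ωB97X-D/def2-TZVP//B3LYP-D3(BJ)/def2-SVP in the gas phase. And the reaction energy? It stands as a -43.0 kcal/mol reaction energy between the separate, relaxed molecules of the two sides, in electronic energy at ωB97X-D/def2-TZVP//B3LYP-D3(BJ)/def2-SVP in the gas phase. Against the starting level, in electronic energy in the gas phase, the change from B3LYP-D3(BJ)/def2-SVP to ωB97X-D/def2-TZVP//B3LYP-D3(BJ)/def2-SVP raises the barrier, counted from the separated molecules, by 8.0 kcal/mol.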